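How high is the barrier for `Fc1ccc([C:2]([CH:1]=[CH2:8])=[CH2:7])cc1.O=[N+]([O-])[CH:4]=[CH2:5]>>O=[N+]([O-])[C@H:4]1[CH2:7][C:2](c2ccc(F)cc2)=[CH:1][CH2:8][CH2:5]1`, and how much does that number differ from one level of theory to another?

Let us start with the bonds, because everything else hangs on them. Two have to be made: C8-C5 forms and C7-C4 forms. No bond is drawn as breaking outright. In the molecule with the fluorophenyl group, C8 is double-bonded to C1, C1 is single-bonded to C2, and C2 is double-bonded to C7. The fluorophenyl group stands on C2. In the other molecule, C4 carries the nitro group and is double-bonded to C5. C8 and C7 are the two ends of the chain, and they are joined to C5 and C4. So C8-C1 drops to a single bond, C2-C7 drops to a single bond and C5-C4 drops to a single bond, while C1-C2 rises to a double bond. Walk round the product and you meet C4, C7, C2, C1, C8 and C5, a six-membered carbon ring. The fluorophenyl group remains on C2 and the nitro group remains on C4.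

As drawn, from left to right, this step is a Diels-Alder reaction.

The saddle point is exo, and there the reacting atoms form a ring of six atoms. The saddle point and the minima on both sides were optimised at B3LYP-D3(BJ)/def2-SVP. Every other level here is a single point on those geometries.

So what is open? How high is the barrier at the level of the geometries? What does going to each of the other levels do to that number? And what is the reaction energy at each level?

Unless something else is named, barriers are counted from the separated molecules and given in electronic energy, in the gas phase, at B3LYP-D3(BJ)/def2-SVP.

Take the shifts before the barriers themselves, one level at a time. In the calculation, from B3LYP-D3(BJ)/def2-SVP to M06-2X/def2-TZVP//B3LYP-D3(BJ)/def2-SVP the barrier, counted from the separated molecules, rises by 6.0 kcal/mol; both barriers are in electronic energy in the gas phase. Next, from B3LYP-D3(BJ)/def2-SVP to ωB97M-V/def2-TZVP//B3LYP-D3(BJ)/def2-SVP the barrier, counted from the separated molecules, rises by 7.4 kcal/mol; both barriers are in electronic energy in the gas phase. And for the remaining level, from B3LYP-D3(BJ)/def2-SVP to ωB97X-D/6-311+G(d,p)//B3LYP-D3(BJ)/def2-SVP the barrier, counted from the separated molecules, rises by 6.5 kcal/mol; both barriers are in electronic energy in the gas phase.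

Now for the barriers themselves, in the same order of levels. With the saddle point and the minima on both sides kept as optimised at B3LYP-D3(BJ)/def2-SVP, the barrier in electronic energy above the separated molecules in the gas phase comes to 7.1 kcal/mol at B3LYP-D3(BJ)/def2-SVP, 13.1 kcal/mol at M06-2X/def2-TZVP, 14.5 kcal/mol at ωB97M-V/def2-TZVP and 13.6 kcal/mol at ωB97X-D/6-311+G(d,p).

That leaves the product side of the step, set against the separate starting molecules. The calculation arrives at a reaction energy of -52.8 kcal/mol at B3LYP-D3(BJ)/def2-SVP in the gas phase, in electronic energy, between the separate, relaxed molecules of the two sides. The first single point gives a reaction energy of -50.8 kcal/mol at M06-2X/def2-TZVP//B3LYP-D3(BJ)/def2-SVP in the gas phase, in electronic energy, between the separate, relaxed molecules of the two sides. The second yields a reaction energy of -52.2 kcal/mol at ωB97M-V/def2-TZVP//B3LYP-D3(BJ)/def2-SVP in the gas phase, in electronic energy, between the separate, relaxed molecules of the two sides. The third comes to a reaction energy of -54.1 kcal/mol at ωB97X-D/6-311+G(d,p)//B3LYP-D3(BJ)/def2-SVP in the gas phase, in electronic energy, between the separate, relaxed molecules of the two sides.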